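The bonds to be made and broken carry their labels in the reaction as drawn, `CC(=O)O[C:2]1=[C:3](C)[O:7][C:5](=[O:9])[C:8]1=[O:4]>>CC(=O)O[C:2]([C:3](C)=[O:7])=[C:8]=[O:4].[C-:5]#[O+:9]`. The step drawn here, read from left to right, is a loss of carbon monoxide from a furan-2,3-dione to an alpha-oxoketene.

The reactant, `CC(=O)O[C:2]1=[C:3](C)[O:7][C:5](=[O:9])[C:8]1=[O:4]`, has a five-membered ring made up of C2, C3, O7, C5 and C8. O7 is the one ring oxygen, bonded to C3 and to C5. C2 and C3 are joined by the ring double bond. C2 bears the acetoxy group through its ester oxygen, and C3 bears a methyl group. C5 is the lactone carbonyl carbon, double-bonded to O9 and lying between O7 and C8. C8 is a ketone carbonyl carbon, double-bonded to O4 and lying between C5 and C2, which places the two carbonyl carbons side by side in the ring.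

Two bonds break, O7-C5 and C5-C8, and both are bonds of C5. No pair of atoms that stand apart in the reactant becomes bonded: each remaining change lies between atoms already joined. With these two bonds broken, the ring is open, and C5 and O9 depart as carbon monoxide, `[C-:5]#[O+:9]`, in which C5-O9 rises to a triple bond. C2-C3 drops to a single bond, while O7-C3 and C8-C2 each rise to a double bond. The open-chain product, `CC(=O)O[C:2](=[C:8]=[O:4])[C:3](C)=[O:7]`, is new in two places: C3 is now a ketone carbon bearing O7 and the methyl group, and C8 is now a ketene carbon, bearing O4 and doubly bonded to C2, which keeps the acetoxy group.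

Electronic energies in the gas phase, barriers from the reactant at its lowest located minimum; both levels on geometries from B3LYP-D3(BJ)/def2-SVP. This step's barrier reads 31.1 kcal/mol at B3LYP-D3(BJ)/def2-SVP and 30.4 kcal/mol at ωB97M-V/def2-TZVP, a move by -0.7 kcal/mol. That move has a median of -0.5 kcal/mol in its class (219 steps computed alike) and runs from -2.4 kcal/mol to +0.3 kcal/mol in eight of ten: this step lies inside that span. A small median move, -0.5 kcal/mol: on a next step of this class computed alike allow for 1.9 kcal/mol around the barrier at B3LYP-D3(BJ)/def2-SVP with the median added: so near the sum came to the barrier at ωB97M-V/def2-TZVP in eight of ten or more of these steps. For this step the sum is 30.6 kcal/mol and the barrier at ωB97M-V/def2-TZVP 30.4 kcal/mol: 0.2 kcal/mol apart, within the allowance.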